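How high is the barrier for this step, and how long are the two changing bonds at the saddle point: `Cc1cccc(Cl)c1-n1c(c2c(nc(s2)Nc2c[c:4]([Cl:1])ncn2)nc1)=O.c1c[n-:3]cc1>>n1(-c2c(Cl)cccc2C)cnc2c(sc(n2)Nc2c[c:4](ncn2)-[n:3]2cccc2)c1=O.[Cl-:1]`?

On seeing the structures, the forecaster reasoned that C4 should be strongly activated because two ring nitrogens could take up the negative charge. Look at the drawing with that in mind. The substrate carries Cl1 on C4, and N3 is the charged nitrogen of the pyrrolide. C4-N3 forms and C4-Cl1 breaks. The drawing shows an attack by an anion on a halogen-bearing aromatic carbon.

The forecaster thought the amino bridge would donate some density, but it reasoned that the fused ring system on that bridge would limit the donation. The forecaster judged the pyrrolide a weak nucleophile because its charge would be spread over the ring. It reasoned that chloride would be a good leaving group in the gas phase, and it expected low intrinsic barriers for such anionic displacements. The forecaster assumed that a tight contact would bind the bridging amino hydrogen to the pyrrolide nitrogen before attack. It reasoned that much of that binding would have to be given up as the anion moved over to C4, and it expected this to raise the barrier.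

For the geometry, the forecaster pictured a single addition-like displacement. It expected C4-N3 to be substantially formed at the saddle point but longer than a normal single bond. It expected C4-Cl1 to be stretched moderately, since chloride departure should be advanced but incomplete.

Now let us set those thoughts beside the calculation, one item at a time, beginning with the height of the climb. Numbers mean gas-phase electronic energy, counted from the complex of the two partners. OrbMol v2 (a neural network potential) produced both energies and geometries. For this step the computation returns a barrier of 13.5 kcal/mol. The blind guess of 14.0 kcal/mol for the barrier was 0.5 kcal/mol too high. For the step as a whole there is a reaction energy that comes to -38.5 kcal/mol from the first minimum to the last, where the products stay together as one complex. One conformer and arrangement of the partners was followed, and a lower one is not ruled out.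

Next comes the geometry. GFN2-xTB supplied charges and Wiberg bond orders. Take the forming bond. The product side has C4-N3 of length 1.39 Å at the path's product end, and the optimised saddle point shows C4-N3 at 2.23 Å at the transition state. The forecast of 1.85 Å for C4-N3 came out 0.38 Å too short. The same structure shows C4-N3 with a bond order of 0.26. Now the charges of the two partners. The pyrrolide has given up electron density at the saddle point, and the substrate has taken up electron density at the saddle point.

The bond to chlorine remains, and the saddle point shows C4-Cl1 with a bond order of 0.95 at the saddle. The reactant side has C4-Cl1 at 1.74 Å at the path's reactant end, and the saddle point has a C4-Cl1 length of 1.75 Å at the saddle point. The forecast of 2.10 Å for C4-Cl1 turned out 0.35 Å too long. The potential imitates ωB97M-V in def2-TZVPD. To match DFT on like steps, the energy of the saddle point was lowered by three tenths of a kcal/mol.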